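`CC[C:4]1=[CH:5][C@H:9](C)[O:1][C:3](=O)[CH2:2]1`

How far along its path from reactant to products does the saddle point of this loss of carbon dioxide lie, and where does that place it among the steps of its class?

The ethyl group sits on C4, a methyl group and one hydrogen sit on C9, and one hydrogen sits on C5, which stands between C4 and C9 and is joined to C4 by the double bond of the ring. C2 is a methylene carbon with two hydrogens, placed between C4 and the carbonyl carbon C3. C3 carries an exocyclic oxygen besides the ring oxygen O1, and O1 links C3 to C9. C9 is the one stereocentre of the reactant. As drawn, the step is `CC[C:4]1=[CH:5][C@H:9](C)[O:1][C:3](=O)[CH2:2]1>>CC[C:4](/[CH:5]=[CH:9]/C)=[CH2:2].O=[C:3]=[O:1]`.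

As drawn, from left to right, this step is a retro-hetero-Diels-Alder loss of carbon dioxide from a 3,6-dihydro-2-pyranone to a diene.

The ring of the reactant has six atoms: C2, C3, O1, C9, C5 and C4. Two of its bonds break, C2-C3 and C9-O1, and both are drawn as single bonds. C2-C3 joins the methylene carbon to the carbonyl carbon, and C9-O1 joins the methyl-bearing carbon to the ring oxygen. Cutting both divides the ring into two fragments. C3 leaves with its two oxygens as carbon dioxide, `O=C=O`, and the four carbons C2, C4, C5 and C9 stay in one chain, in the diene `C=C(/C=C/C)CC`.

The other changes are changes of order between atoms already joined. O1-C3 rises to a double bond, so C3 ends with two double bonds to oxygen. C2-C4 rises to a double bond, C5-C9 rises to a double bond, and C4-C5 drops to a single bond. The one carbon-carbon double bond of the ring thus gives way to two double bonds in the chain, linked through C4-C5. Six bonds change in all: two break and four change their order.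

Neither the ethyl group nor the methyl group has a bond that changes, and both pass unchanged into the diene. There the ethyl group stands on C4, next to the methylene end C2, and the methyl group stands on C9 at the other end of the chain. C9 is no stereocentre in the diene, and the C5-C9 double bond is drawn trans.

What remains to ask is how far C2-C3 and C9-O1 have come at the saddle point.

A bond's progress is the share made of its change in Wiberg bond order from end to end of the path; the energies, electronic, in the gas phase, at B3LYP-D3(BJ)/def2-SVP, count from the minimum at the reactant end of the path. 32.7 kcal/mol is the barrier, +1.2 kcal/mol the reaction energy. The saddle point has C2-C3 at 1.72 Å (bond order 0.67) and C9-O1 at 2.25 Å (bond order 0.24). The 409 steps of its class, computed alike, have a median of 53% for how far the two breaking bonds have come at the saddle point, and eight of ten lie between 50% and 56%; here it is 52% on the mean: this step lies inside that span. Cut in two at their median reaction energy, -0.4 kcal/mol, these steps part so: the half with the lower reaction energies has its saddle points at a median of 53%, the other half at 54%: in this class the two halves do not part clearly; this step is of the half with the higher reaction energies. Taken class by class, 87 classes computed alike: the classes' saddle points lie at a median of 27% in the third with the most downhill median reaction energies (-107.9 kcal/mol to -31.5 kcal/mol), 39% in the middle third, 51% in the third at the uphill end (-9.5 kcal/mol to +39.7 kcal/mol); this step's class, at -0.4 kcal/mol, belongs to the last third; for related steps textbooks know this direction, the more downhill the earlier the saddle point, as the Hammond postulate. In 0 of every 100 steps of this step's class the bond that stands in C2-C3's place is further along at the saddle point than the one in C9-O1's, in 100 the other way round; in 0 the two are level or no call can be made; in this step C9-O1 is the further along.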